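Two bonds have to break in `C[N:2]1[C:4](=O)[CH2:9][C@H:8]1C1CCC1>>C[N:2]=[C:4]=O.C1CC([CH:8]=[CH2:9])C1`, and no new connection between atoms is drawn: C9-C4 breaks, and C8-N2 breaks. Of the bonds that stay, C9-C8 rises to a double bond and N2-C4 rises to a double bond. The reactant `C[N:2]1[C:4](=O)[CH2:9][C@H:8]1C1CCC1` is one molecule built around a four-membered ring of one nitrogen and three carbons. Read around that ring, N2 carries the methyl group and is bonded to the carbonyl carbon C4, C4 is bonded to the methylene carbon C9, and C9 is bonded to C8, which bears the cyclobutyl group and closes the ring back onto N2. The right side holds two molecules: `C[N:2]=[C:4]=O`, in which N2 keeps its methyl group and C4 keeps its oxygen, and `[CH2:9]=[CH:8]C1CCC1`, in which the cyclobutyl group stands on C8 as it did in the reactant. The step drawn here, read from left to right, is a [2+2] cycloreversion of a beta-lactam to an alkene and an isocyanate. How high is the saddle point between these two sides? From which starting point is that height counted? How far does the number move when the level of theory changes on the same geometries, and how far when a continuum medium is added? Here the level is ωB97M-V/def2-TZVP//B3LYP-D3(BJ)/def2-SVP in the gas phase, energies are told in electronic energy and a barrier is measured from the reactant at its lowest located minimum, save where something else is named. In the calculation the step has a barrier of 55.0 kcal/mol at ωB97M-V/def2-TZVP//B3LYP-D3(BJ)/def2-SVP in the gas phase, in electronic energy, above the reactant at its lowest located minimum. The left side holds one molecule, so the count involves no pair of partners. The path also has a minimum at its reactant end, and this minimum is a starting point of its own. From that point the step shows a barrier of 55.0 kcal/mol at ωB97M-V/def2-TZVP//B3LYP-D3(BJ)/def2-SVP in the gas phase, in electronic energy, above the minimum at the reactant end of the path. The next question concerns the level of theory. The barrier in electronic energy above the reactant at its lowest located minimum in the gas phase, always with the saddle point and the minima on both sides as optimised at B3LYP-D3(BJ)/def2-SVP, comes to 53.6 kcal/mol at B3LYP-D3(BJ)/def2-SVP, 50.5 kcal/mol at B3LYP-D3(BJ)/6-31G(d), 57.2 kcal/mol at M06-2X/6-31G(d) and 55.0 kcal/mol at ωB97M-V/def2-TZVP. Each of the two levels with the smaller basis of that series can be set beside the level of the geometries. For the first of them, from B3LYP-D3(BJ)/def2-SVP to B3LYP-D3(BJ)/6-31G(d)//B3LYP-D3(BJ)/def2-SVP the barrier, counted from the reactant at its lowest located minimum, falls by 3.1 kcal/mol; both barriers are in electronic energy in the gas phase. For the second, from B3LYP-D3(BJ)/def2-SVP to M06-2X/6-31G(d)//B3LYP-D3(BJ)/def2-SVP the barrier, counted from the reactant at its lowest located minimum, rises by 3.6 kcal/mol; both barriers are in electronic energy in the gas phase. The continuum media come last. The barrier, counted from the reactant at its lowest located minimum, falls by 1.9 kcal/mol on the way from the gas phase into a conductor-like polarizable continuum model of acetonitrile, at B3LYP-D3(BJ)/def2-SVP, in electronic energy. Next, the barrier, counted from the reactant at its lowest located minimum, falls by 1.9 kcal/mol on the way from the gas phase into the SMD (solvation model based on density) continuum model of acetonitrile, at B3LYP-D3(BJ)/def2-SVP, in electronic energy. One further medium remains, and in it the barrier, counted from the reactant at its lowest located minimum, moves by 0.4 kcal/mol on the way from the gas phase into the SMD (solvation model based on density) continuum model of toluene, at B3LYP-D3(BJ)/def2-SVP, in electronic energy: the two values count as about the same. The step ends with a reaction energy of 13.9 kcal/mol at B3LYP-D3(BJ)/def2-SVP in the gas phase, in electronic energy, between the minima at the two ends of the path. The path shows a reaction energy of 15.7 kcal/mol at ωB97M-V/def2-TZVP//B3LYP-D3(BJ)/def2-SVP in the gas phase, in electronic energy, between the minima at the two ends of the path.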